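The reactant `CCO[C:6]1=[C:4](C(F)(F)F)[N:5](C)[C:2](=[O:3])[C:8]1=O` is built on a five-membered ring. C2 is a carbonyl carbon bearing O3, and it stands between N5 and C8. N5 carries a methyl group. C8 is a second carbonyl carbon, joined on its other side to C6. C6 carries the ethoxy group and is drawn with a double bond to C4. C4 carries the trifluoromethyl group and is bonded to N5, which closes the ring.

The reaction as drawn is `CCO[C:6]1=[C:4](C(F)(F)F)[N:5](C)[C:2](=[O:3])[C:8]1=O>>CCO[C:6](/[C:4](C(F)(F)F)=[N:5]/C)=[C:8]=O.[C-:2]#[O+:3]`. The step drawn here, read from left to right, is a loss of carbon monoxide from a pyrrole-2,3-dione to an imidoylketene.

On the left, C2 has three neighbours, N5, C8 and O3; on the right, C2 has O3 alone, in carbon monoxide. So N5-C2 and C2-C8 are the two bonds that break. In the open chain that remains, N5-C4 rises to a double bond, C8-C6 rises to a double bond and C6-C4 drops to a single bond; in the carbon monoxide, C2-O3 rises to a triple bond. The methyl, ethoxy and trifluoromethyl groups keep their places on N5, C6 and C4. C8 keeps its oxygen. What remains open can only come from the calculation: how high the step stands, and where along the path its transition state lies.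

Along the path, energies are given in electronic energy at B3LYP-D3(BJ)/def2-SVP in the gas phase and a barrier is counted from the minimum at the reactant end of the path, unless something else is named. Throughout, the charges are IAO charges and the bond orders are of Wiberg's kind, in the IAO basis. The atoms to watch are C2 and its two ring neighbours, N5 and C8. 24% into the stretch of the path in which the bonds change, the electronic energy at B3LYP-D3(BJ)/def2-SVP in the gas phase stands at 30.3 kcal/mol above the minimum at the reactant end of the path; N5-C2 is 1.61 Å long (bond order 0.86), C2-C8 is 1.88 Å long (0.67).

Where does the transition state lie? The transition state is reached at 64% of the stretch of the path in which the bonds change. How far have the two breaking bonds come at that place? At the transition state the two breaking bonds stand, on average, at 80% of their change in bond order; under 40% counts as early and over 60% as late, so it is late; the per cent of the stretch measures something else, the place on the way. How high does the transition state stand? The path itself gives a barrier that comes to 52.9 kcal/mol in electronic energy above the minimum at the reactant end of the path at B3LYP-D3(BJ)/def2-SVP in the gas phase. Beside it stands a barrier that comes to 50.2 kcal/mol in electronic energy above the minimum at the reactant end of the path at ωB97M-V/def2-TZVP//B3LYP-D3(BJ)/def2-SVP in the gas phase.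

The atom to look at once more is C2, with its bonds to N5 and C8. 100% into the stretch of the path in which the bonds change, the electronic energy at B3LYP-D3(BJ)/def2-SVP in the gas phase stands at 50.1 kcal/mol above the minimum at the reactant end of the path; N5-C2 is 2.55 Å long (bond order 0.10), C2-C8 is 2.80 Å long (0.03). From the point at 100% of that stretch the energy has 4.0 kcal/mol yet to fall to the minimum at the product end of the path. The step has a reaction energy that comes to 46.1 kcal/mol in electronic energy between the minima at the two ends of the path at B3LYP-D3(BJ)/def2-SVP in the gas phase. B3LYP-D3(BJ)/def2-SVP puts this step's reaction energy too high: on the same geometries ωB97M-V/def2-TZVP gives +37.2 kcal/mol.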